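Which bonds have to be made and which broken, between which labelled atoms, I read straight off the drawing: `C/[N+:3]([CH2-:6])=[CH:1]/C#N.CC(=O)O[CH:9]=[CH2:4]>>CC(=O)O[C@H:9]1[CH2:6][N:3](C)[C@@H:1](C#N)[CH2:4]1`. The step drawn here, read from left to right, is a 1,3-dipolar cycloaddition of an azomethine ylide to an alkene. Two bonds have to be made: C1-C4 and C6-C9. No bond is gone outright in the drawing. C4-C9, the double bond of the alkene, drops to a single bond. On the left stands the ylide, a chain of three atoms: C6, N3 and C1. C6 is a methylene end with a formal negative charge. N3 carries the formal positive charge and a methyl group, and it is double-bonded to C1. C1 has one hydrogen and a cyano group. The partner is vinyl acetate: C9 carries one hydrogen and the oxygen of the acetoxy group, and C4 is a methylene end. On the right stands one molecule, a pyrrolidine with a methyl group on its nitrogen and no formal charges. Its ring has five members, four carbons and one nitrogen. The carbon-nitrogen double bond of the ylide is a single bond there. C1 and C9 are the two stereocentres of the product, and the drawing fixes the configuration at each. A reaction energy is the difference between the separate, relaxed molecules of the two sides; the energies are electronic, in the gas phase; the two levels differ in how the energy is computed, not in the structures: the geometries are those of B3LYP-D3(BJ)/def2-SVP. This step's reaction energy is -50.3 kcal/mol at B3LYP/def2-SVP and -58.6 kcal/mol at B3LYP-D3(BJ)/def2-SVP: the reaction energy shifts by -8.3 kcal/mol. In this class, with 449 steps counted, shifts run from -9.3 kcal/mol to -6.5 kcal/mol in eight cases of ten, with a median of -8.0 kcal/mol; this step is among those counted and lies inside that span. With a further step of this class in hand, its reaction energy at B3LYP/def2-SVP less 8.0 kcal/mol stands for the one at B3LYP-D3(BJ)/def2-SVP, with a margin of 1.5 kcal/mol, as far as that span reaches from the median; such a margin covers the move from one level to the other and says nothing of the error left at the second. Worked on this step, -50.3 kcal/mol less 8.0 kcal/mol makes -58.3 kcal/mol, where B3LYP-D3(BJ)/def2-SVP gives -58.6 kcal/mol, a gap of 0.3 kcal/mol, inside the margin.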